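The groups beside the reacting atoms can be read from the reaction as drawn, `c1cc(C/[C:7](=[O+:9]/[O-:1])[CH2:5]c2ccoc2)co1>>c1cc(C/[C:7]([O:9][OH:1])=[CH:5]/c2ccoc2)co1`. The reactant is a carbonyl oxide. C7 is doubly bonded to O9, and O9 is bonded to the end oxygen O1, with a formal positive charge on O9 and a formal negative charge on O1. Beyond O9, C7 bears two identical arms, each a methylene group carrying a furan ring joined at a beta carbon. One of these methylene carbons is C5, which carries H5, a second hydrogen and its furan ring. As drawn, from left to right, this step is a 1,4-shift of a hydrogen from the syn alkyl group of a carbonyl oxide to its end oxygen. The four atoms C5, C7, O9 and O1 form the chain along which the shift runs, and H5 passes from one end of that chain to the other. The H5-C5 bond breaks and the H5-O1 bond forms. C7-O9 drops to a single bond. C5-C7 rises to a double bond. The product is a neutral hydroperoxide, and its new features are the hydroperoxy group on C7, in which O1 bears the former H5, and the carbon-carbon double bond between C7 and C5. C5 now bears one hydrogen and its furan ring, while C7 bears O9 and the other furan-bearing arm. Both barriers are electronic energies in the gas phase, counted from the reactant at its lowest located minimum, on geometries from B3LYP-D3(BJ)/def2-SVP. At B3LYP-D3(BJ)/def2-SVP this step's barrier is 19.6 kcal/mol, at B3LYP-D3(BJ)/def2-TZVP 20.9 kcal/mol: a move by +1.3 kcal/mol. The class's own record, 52 steps computed alike: a median move of +1.3 kcal/mol, eight of ten from +0.6 kcal/mol to +1.8 kcal/mol: this step lies inside that span. The barrier at B3LYP-D3(BJ)/def2-SVP with the class's median added came within 0.7 kcal/mol of the barrier at B3LYP-D3(BJ)/def2-TZVP in eight of ten or more of these steps: allow for as much on a next step of the class. With nothing added this step's barriers at B3LYP-D3(BJ)/def2-SVP and at B3LYP-D3(BJ)/def2-TZVP lie 1.3 kcal/mol apart; once the median is added the distance is 0.0 kcal/mol (the sum: 20.9 kcal/mol): within the allowance. This step is itself among the 52 steps counted.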